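`C[c:6]1c(=O)o[cH:1][cH:9][cH:5]1.CO[C:8]#[CH:2]`

Notes on this one. Two bonds have to be made, C6-C8 and C1-C2, and as drawn nothing has to be broken outright. The rest is bookkeeping inside the two partners: C6-C5 drops to a single bond, C9-C1 drops to a single bond, C5-C9 rises to a double bond, and C8-C2 goes from triple to double.

The reaction as drawn: `C[c:6]1c(=O)o[cH:1][cH:9][cH:5]1.CO[C:8]#[CH:2]>>CO[C:8]1=[CH:2][C@H:1]2OC(=O)[C@:6]1(C)[CH:5]=[CH:9]2`. As drawn, from left to right, this step is a Diels-Alder reaction of a 2-pyrone with an alkyne.

Reading the atoms off the structures. The ring partner is six-membered, with one ring oxygen and a carbonyl group bonded to it. C6 carries the methyl group and is bonded to the carbonyl carbon. C1 carries one hydrogen and is bonded to the ring oxygen. C5 and C9 lie between C6 and C1. The ring's two drawn double bonds are C6-C5 and C9-C1, with C5-C9 between them. In the alkyne, C8 carries the methoxy group and C2 is the terminal carbon, with its hydrogen. So C6 meets the methoxy-bearing carbon and C1 meets the terminal one: each new bond joins an end of the ring's carbon chain to an end of the alkyne.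

In the product, C1 and C6 are bridgeheads joined by three bridges of two atoms each: the oxygen and carbonyl carbon of the ester group, C9 and C5, and C2 and C8. C6 now carries four carbons, and the methoxy group stays on C8, on the double bond C8-C2.

Now the path. What follows is electronic energy at B3LYP-D3(BJ)/def2-SVP in the gas phase wherever nothing else is named, with each barrier counted from the complex of the two partners. Bond orders are Wiberg bond orders in the IAO basis. Take C6-C8 and C1-C2: at 26% of the stretch of the path in which the bonds change the electronic energy at B3LYP-D3(BJ)/def2-SVP in the gas phase is 24.7 kcal/mol above the complex of the two partners, with C6-C8 at 2.52 Å (bond order 0.14), C1-C2 at 2.22 Å (0.25).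

Where does the transition state lie? The transition state lies at 34% of the stretch of the path in which the bonds change. How high is it? The calculation finds a 25.9 kcal/mol barrier in electronic energy above the complex of the two partners at B3LYP-D3(BJ)/def2-SVP in the gas phase. Beside it stands a 28.2 kcal/mol barrier in electronic energy above the complex of the two partners at ωB97M-V/def2-TZVP//B3LYP-D3(BJ)/def2-SVP in the gas phase. The path runs in one stage.

How far have C6-C8 and C1-C2 come at the transition state, counted by bond order? The two forming bonds have made 31% of their change in bond order at the transition state, on average: by that measure (under 40% early, over 60% late) it is early; where it lies on the way, in per cent of the stretch, is another measure.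

Now C6-C8 and C1-C2 once more: at 50% of the stretch of the path in which the bonds change the electronic energy at B3LYP-D3(BJ)/def2-SVP in the gas phase is 20.0 kcal/mol above the complex of the two partners, with C6-C8 at 2.29 Å (bond order 0.41), C1-C2 at 1.89 Å (0.67).

At 50% of that stretch the path is not yet at its end: the energy there lies 57.7 kcal/mol above the minimum at the product end of the path. For the whole step, the computed path has a reaction energy in electronic energy between the minima at the two ends of the path at B3LYP-D3(BJ)/def2-SVP in the gas phase that comes to -37.7 kcal/mol.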